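Which bonds have to be made and broken, and between which named atoms, in `CO[CH2:6][C@@H:9](C)[O:3][C:4](C)=[O:1]>>CO/[CH:6]=[CH:9]/C.C[C:4](=[O:3])[OH:1]`?

As drawn, from left to right, this step is an ester pyrolysis (syn elimination of an acid from a carboxylic or carbonic ester).

Three bonds are at stake: H6-O1 forms, H6-C6 breaks and C9-O3 breaks. On the left stands one molecule, `CO[CH2:6][C@@H:9](C)[O:3][C:4](C)=[O:1]`, the acetate ester of a secondary alcohol, with a methoxy group on C6, the carbon next to the one that holds the ester oxygen. On the right stand two molecules: the enol ether `C/[CH:9]=[CH:6]/OC` and acetic acid `C[C:4](=[O:3])[OH:1]`. H6 starts on C6 and ends on O1, the carbonyl oxygen of the ester. C9 holds O3 and a methyl group; it is a stereocentre in the ester and an alkene carbon in the enol ether. C6-C9 rises to a double bond, and the methoxy and methyl groups stand trans across it as drawn. In the acetate part, O3-C4 rises to a double bond and C4-O1 drops to a single bond. O3 ends as the carbonyl oxygen of the acid, and O1 as its hydroxyl oxygen.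

The geometries, the harmonic frequencies and the energies all come from one level, B3LYP-D3(BJ)/def2-SVP in the gas phase; in this class one molecule becomes two; each reaction energy is the difference between the separate, relaxed molecules of the two sides: what the product side has, less what the reactant side has; 298.15 K, every species an ideal gas at 1 atm. For this step the calculation gives a reaction energy of 16.7 kcal/mol in electronic energy and of 1.8 kcal/mol in free energy: its correction is -14.9 kcal/mol. One molecule ends as two, so vibration has turned into free motion: the entropy term alone comes to -12.7 kcal/mol; the rest of the correction, -2.2 kcal/mol, is zero-point energy and thermal enthalpy. Leaving the class aside and counting all 8,144 computed steps in which one molecule becomes two, none larger than 24 non-hydrogen atoms, the corrections centre on a median of -15.1 kcal/mol, with four in five between -17.1 kcal/mol and -13.3 kcal/mol; where no class is known, take 15.1 kcal/mol off the electronic reaction energy and keep a margin of 2.0 kcal/mol. The margin is too narrow for some kinds of splitting, though, which take off about 18 kcal/mol. In this class by itself 226 steps are counted: a median correction of -14.9 kcal/mol, with four in five from -15.9 kcal/mol to -14.0 kcal/mol; this step's own correction lies inside that range. Knowing the class sharpens the estimate: take 14.9 kcal/mol off the electronic reaction energy of a further step to reach the one in free energy, margin 1.0 kcal/mol (how far that range reaches from its median); the margins told here describe the correction's spread, not the reaction energy's accuracy. On this step the coarser rule gives 1.6 kcal/mol against 1.8 kcal/mol computed: 0.2 kcal/mol apart, inside the coarser rule's margin of 2.0 kcal/mol. With the class's median, 16.7 kcal/mol less 14.9 kcal/mol, the estimate for this step, 1.8 kcal/mol, meets the computed value to the tenth; here the class's rule comes nearer.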